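On the left of `O=[S@:9](C1CCC1)[O:7][CH2:1][CH:8]=[CH2:2]>>O=[S@@:9](C1CCC1)([CH2:2][CH:8]=[CH2:1])=[O:7]`, S9 bears a doubly bonded oxygen, a cyclobutyl group and O7, and O7 carries the allyl chain through C1. As drawn, from left to right, this step is a [2,3] rearrangement of an allyl sulfinate to an allyl sulfone. In the reactant, C1 is a methylene carbon between O7 and C8, C8 is a methine carbon, and C2 is the terminal methylene carbon, doubly bonded to C8. The three carbons C1, C8 and C2 make up the allyl chain, and its two ends are the atoms at which the drawn bonds change. The new bond is C2-S9, between the sulfur and the terminal alkene carbon. C1-O7 breaks, which leaves O7 with S9 as its one partner. O7-S9 rises to a double bond. C2-C8 drops to a single bond, and C8-C1 rises to a double bond. The product is the allyl sulfone, with S9 bonded to four atoms: two oxygens, each by a double bond, the ring carbon of the cyclobutyl group, and C2. Its allyl chain is attached to sulfur at C2, a methylene carbon in the product, and C1 is the terminal methylene carbon of the alkene, doubly bonded to C8. Electronic energies in the gas phase are used throughout; one set of geometries, optimised at B3LYP-D3(BJ)/def2-SVP, serves both levels; reaction energies are differences between the reactant and the product, each at its lowest located minimum. At M06-2X/def2-TZVP this step's reaction energy is -8.3 kcal/mol; at ωB97M-V/def2-TZVP it is -10.6 kcal/mol: a shift of -2.3 kcal/mol. In this class, with 97 steps counted, the same change of level shifts the reaction energy by -2.1 kcal/mol in the median, by -2.4 kcal/mol to -1.8 kcal/mol in eight of ten; this step is among those counted and lies inside that span. On a further step of the class, the estimate of the reaction energy at ωB97M-V/def2-TZVP is the value at M06-2X/def2-TZVP less 2.1 kcal/mol, with a margin of 0.3 kcal/mol, that span's farthest reach from its median; it is the shift's spread that the margin measures: how near either level comes to the true value is another matter. Worked on this step, -8.3 kcal/mol less 2.1 kcal/mol makes -10.4 kcal/mol, against -10.6 kcal/mol at ωB97M-V/def2-TZVP; the difference, 0.2 kcal/mol, is inside the margin.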